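Bonds to make and break, read from `CC(=O)O[C:7]1=[C:5](C)[O:8][C:3](=[O:1])[C:4]1=[O:9]>>CC(=O)O[C:7]([C:5](C)=[O:8])=[C:4]=[O:9].[C-:3]#[O+:1]`: two break, O8-C3 and C3-C4, and no bond forms between atoms that were apart. Start with the ring of `CC(=O)O[C:7]1=[C:5](C)[O:8][C:3](=[O:1])[C:4]1=[O:9]`. It has five atoms: C3, C4, C7, C5 and O8, and O8 is the one ring oxygen. C3 is bonded to O8 and C4 and carries O1 outside the ring as a carbonyl oxygen. C4 is bonded to C3 and C7 and carries O9 in the same way. C7 and C5 share the ring double bond. C7 bears the acetoxy group and C5 bears the methyl group.

Now cut. Breaking O8-C3 and C3-C4 takes C3 out of the ring with O1 still on it. That piece of the molecule is one carbon and one oxygen, drawn as `[C-:3]#[O+:1]`: carbon monoxide, with a triple bond between C3 and O1 and a formal charge on each atom. The ring is gone, and what remains is the open chain `CC(=O)OC(=C=O)C(C)=O`.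

Next, the bookkeeping on that chain. O8 keeps only C5, so O8-C5 rises to a double bond. C7-C5 drops to a single bond, and C5, with its methyl group, is now the carbonyl carbon of an acetyl group. C4 keeps C7 and O9, so C4-C7 rises to a double bond. This gives the ketene unit, with C4 doubly bonded to both C7 and O9. C7 holds the acetoxy group and the acetyl group as its two substituents. The acetoxy group stays whole as drawn. One molecule goes in, two come out, and all of these changes belong to the same step.

How high is the saddle point of this step?

Energies are electronic, at B3LYP-D3(BJ)/def2-SVP; the barrier is counted from the minimum at the reactant end of the path; each number in a solvent rests on single points at the gas-phase geometries and is set against the gas phase; 0.5 kcal/mol or less counts as about the same. In the calculation this step has a barrier of 30.8 kcal/mol in the gas phase. In acetonitrile the conductor-like model raises the barrier by 3.0 kcal/mol and SMD raises it by 4.6 kcal/mol. In toluene the conductor-like model raises the barrier by 1.6 kcal/mol and SMD raises it by 2.9 kcal/mol. In the conductor-like model the barrier comes out 1.4 kcal/mol higher in acetonitrile than in toluene. By charge is meant the IAO charge. The labelled atoms are the ring atoms C3, C4, C5, C7 and O8 with the carbonyl oxygens O1 and O9, and the bonds changing at them are O8-C3 and C3-C4, which break, and O8-C5, C3-O1, C4-C7, C7-C5 and C4-O9, which change order, though the last is drawn double on both sides and changes only in its computed order. Signs aside, the labelled atoms bear 0.11 e less charge at the transition state than at the reactant end of the path. Take 100 steps computed alike whose labelled atoms bear over 0.10 e less charge, signs aside, at the transition state: acetonitrile in the conductor-like model lowers the barrier in 31 of them, leaves it about the same in 36 and raises it in 33; this step is among the 33 with the higher barrier; in SMD acetonitrile raises this step's barrier.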